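`FC(F)(F)c1cc[c:9]([S@+:5]([CH2-:2])[CH2:8][CH3:6])cc1`

Start with the sulfur, S5, as drawn. It carries a positive charge and three groups. One is an aryl ring, joined through C9, with a trifluoromethyl group on the far side of that ring. One is C2, a methylene carbon with a negative charge. The third is an ethyl group, joined through C8, and its end carbon C6 holds the hydrogen H6. The step is drawn as `FC(F)(F)c1cc[c:9]([S@+:5]([CH2-:2])[CH2:8][CH3:6])cc1>>FC(F)(F)c1cc[c:9]([S:5][CH3:2])cc1.[CH2:8]=[CH2:6]`. H6-C2 forms, H6-C6 breaks and C8-S5 breaks, while C6-C8 rises to a double bond in the ethylene that leaves. As drawn, from left to right, this step is an alpha',beta elimination of a free sulfonium ylide over five centres, the ylide carbon taking the beta hydrogen, giving an alkene and a sulfide.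

The forecaster judged that the positive sulfur would hold much of the charge on C2 and leave a moderately stabilised base. It reasoned that taking a proton from an unactivated methyl group should cost something. The forecaster thought the trifluoromethyl group would make C2 a slightly weaker base and raise the barrier a little. It thought the same group would also weaken C8-S5 and favour its cleavage. The forecaster expected these effects to largely cancel. For the overall energy, the forecaster reasoned that a reactant with separated charges and a high-energy carbanion would give way to two neutral molecules, one of them very stable ethylene. It judged the exchange of bonds to be roughly even. It expected the loss of charge separation to make the step clearly downhill.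

Now for the numbers. What follows is electronic energy at ωB97M-V/def2-TZVP on geometries from B3LYP-D3(BJ)/def2-SVP in the gas phase, with each barrier counted from the reactant at its lowest located minimum, wherever nothing else is named. The climb from the ylide to the saddle point comes out as a barrier of 20.6 kcal/mol above the reactant at its lowest located minimum, in electronic energy at ωB97M-V/def2-TZVP//B3LYP-D3(BJ)/def2-SVP in the gas phase. The blind forecast of 22.0 kcal/mol for the barrier in electronic energy above the reactant at its lowest located minimum at ωB97M-V/def2-TZVP//B3LYP-D3(BJ)/def2-SVP in the gas phase came out 1.4 kcal/mol too high, which counts as a hit.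

Next comes the level of theory. One set of structures, the saddle point and the minima on both sides as optimised at B3LYP-D3(BJ)/def2-SVP, gives a barrier in electronic energy above the reactant at its lowest located minimum in the gas phase of 12.1 kcal/mol at B3LYP-D3(BJ)/def2-SVP, 16.6 kcal/mol at M06-2X/6-31G(d), 19.7 kcal/mol at M06-2X/def2-TZVP, 16.5 kcal/mol at ωB97X-D/def2-SVP and 20.6 kcal/mol at ωB97M-V/def2-TZVP. Against the geometry's own method, from B3LYP-D3(BJ)/def2-SVP to M06-2X/6-31G(d)//B3LYP-D3(BJ)/def2-SVP the barrier, counted from the reactant at its lowest located minimum, rises by 4.5 kcal/mol; both barriers are in electronic energy in the gas phase. Keeping that starting point, from B3LYP-D3(BJ)/def2-SVP to M06-2X/def2-TZVP//B3LYP-D3(BJ)/def2-SVP the barrier, counted from the reactant at its lowest located minimum, rises by 7.6 kcal/mol; both barriers are in electronic energy in the gas phase. On the same footing, from B3LYP-D3(BJ)/def2-SVP to ωB97X-D/def2-SVP//B3LYP-D3(BJ)/def2-SVP the barrier, counted from the reactant at its lowest located minimum, rises by 4.4 kcal/mol; both barriers are in electronic energy in the gas phase.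

Continuum solvent comes last. Going from the gas phase to a conductor-like polarizable continuum model of acetonitrile at B3LYP-D3(BJ)/def2-SVP, in electronic energy, raises the barrier, counted from the reactant at its lowest located minimum, by 1.4 kcal/mol. In the same solvent, going from the gas phase to the SMD (solvation model based on density) continuum model of acetonitrile at B3LYP-D3(BJ)/def2-SVP, in electronic energy, raises the barrier, counted from the reactant at its lowest located minimum, by 1.5 kcal/mol. For a second solvent, going from the gas phase to a conductor-like polarizable continuum model of toluene at B3LYP-D3(BJ)/def2-SVP, in electronic energy, moves the barrier, counted from the reactant at its lowest located minimum, by 0.7 kcal/mol: the two values count as about the same. With the other model of that solvent, going from the gas phase to the SMD (solvation model based on density) continuum model of toluene at B3LYP-D3(BJ)/def2-SVP, in electronic energy, moves the barrier, counted from the reactant at its lowest located minimum, by 0.5 kcal/mol: the two values count as about the same.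

That leaves where the step leads. The path closes with a -30.6 kcal/mol reaction energy between the minima at the two ends of the path, in electronic energy at ωB97M-V/def2-TZVP//B3LYP-D3(BJ)/def2-SVP in the gas phase. The path also carries a -35.1 kcal/mol reaction energy between the minima at the two ends of the path, in electronic energy at B3LYP-D3(BJ)/def2-SVP in the gas phase. Separating the products brings a -27.3 kcal/mol reaction energy between the separate, relaxed molecules of the two sides, in electronic energy at ωB97M-V/def2-TZVP//B3LYP-D3(BJ)/def2-SVP in the gas phase. The blind forecast of -30.0 kcal/mol for the reaction energy in electronic energy between the separate, relaxed molecules of the two sides at ωB97M-V/def2-TZVP//B3LYP-D3(BJ)/def2-SVP in the gas phase came out 2.7 kcal/mol too low.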